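The forecaster saw the drawn structures, the bonds that change, the level and the medium. It saw no number of the calculation: no energy, no length, no bond order. I begin with the drawing, one step at a time.

Here is the step: `CCOc1cccc[c:5]1[O:3]/[CH:2]=[N:6]/C>>CCOc1cccc[c:5]1[N:6](C)[CH:2]=[O:3]`.

As drawn, from left to right, this step is a Chapman rearrangement.

I read the left side. The benzene ring carries an ethoxy group on the carbon next to C5. C5 holds O3. O3 is joined to C2, and C2 carries one hydrogen. C2 is double bonded to N6, and N6 bears a methyl group. Now the right side. C5 holds N6. N6 keeps its methyl group and stays joined to C2. C2 is double bonded to O3. So C5-N6 forms and C5-O3 breaks. O3-C2 rises to a double bond. C2-N6 drops to a single bond. That settles the bookkeeping.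

Now I follow the forecaster. The forecaster pictured a cyclic transition state built from C5, O3, C2 and N6. It reasoned that the nitrogen lone pair would attack C5 from the side. It expected poor overlap between that lone pair and the ring. It argued that the ring carried no withdrawing group to take up negative charge. It thought the ethoxy group would push electron density into the ring and disfavour the attack. The forecaster expected a strong driving force toward the amide, but it reasoned that these obstacles would still weigh on the barrier. The forecaster inferred one value for the barrier from these points. It reasoned that bond making and bond breaking would run in step. It concluded that the transition state would be central. It expected both partial bonds to be stretched to long, similar values. The forecaster reasoned that C5-N6 would be a little longer than C5-O3 since the oxygen bond would still be holding the ring carbon in place.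

Now I turn to the calculation. I need the energies, so I fix their terms. The level is ωB97M-V/def2-TZVP//B3LYP-D3(BJ)/def2-SVP in the gas phase and the energies are given in free energy (harmonic, 1 M), unless something else is named; a barrier is counted from the reactant at its lowest located minimum.

How far apart do the two sides lie? For the whole step the calculation gives a reaction energy of -19.4 kcal/mol in free energy (harmonic, 1 M) between the separate, relaxed molecules of the two sides at ωB97M-V/def2-TZVP//B3LYP-D3(BJ)/def2-SVP in the gas phase.

How high is the climb? It comes out as a barrier of 45.8 kcal/mol in free energy (harmonic, 1 M) above the reactant at its lowest located minimum at ωB97M-V/def2-TZVP//B3LYP-D3(BJ)/def2-SVP in the gas phase.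

The blind forecast of 42.0 kcal/mol for the barrier in free energy (harmonic, 1 M) above the reactant at its lowest located minimum at ωB97M-V/def2-TZVP//B3LYP-D3(BJ)/def2-SVP in the gas phase was 3.8 kcal/mol too low.

Next, the shape of the path. The path has a single stage. The optimised structure at the top has a single imaginary frequency of 645i cm-1.

I take the breaking bond now. The path opens with a C5-O3 distance of 1.38 Å at the reactant end of the path. The top of the climb has a C5-O3 distance of 1.76 Å at the transition state.

The forecast of 1.92 Å for C5-O3 was 0.16 Å too long.

I move to the new bond. The path closes with a C5-N6 distance of 1.43 Å at the product end of the path. The top of the climb has a C5-N6 distance of 1.88 Å at the transition state.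

The forecast of 1.97 Å for C5-N6 was 0.09 Å too long, which counts as a hit.

Lengths alone leave me short of a measure for the bonds. The bond orders are of Wiberg's kind, in the IAO basis and the charges are IAO charges, at B3LYP-D3(BJ)/def2-SVP. The two bonds that form and break show a bond order of 0.48 for C5-N6 at the transition state and a bond order of 0.54 for C5-O3. The two bonds that only change their order show a bond order of 1.31 for O3-C2 and a bond order of 1.61 for C2-N6. C5-N6 has covered 48% of the way to its product bond order, and C5-O3 has covered 45% of the way to its product bond order.

What about the charges? I set each one beside its partner from the start of the path. On the oxygen I find -0.31 e on O3 at the reactant end of the path, then -0.40 e on O3 at the transition state. On the nitrogen I find -0.31 e on N6 at the reactant end of the path, then -0.23 e on N6 at the transition state. On the ring carbon I find 0.17 e on C5 at the reactant end of the path, then 0.20 e on C5 at the transition state.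

What does the motion over the top look like? C5-N6 makes up 38% of the stretching of the two forming and breaking bonds in the imaginary mode, and C5-O3 makes up 62% of the stretching of the two forming and breaking bonds in the imaginary mode.

One more measure remains. The step has a synchronicity of 0.96 at the transition state. On average the two forming and breaking bonds stand at 47% of their change in bond order at the transition state.

On the place of the top along the path, the blind forecast that the transition state would be central holds: the transition state is central.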